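A: Start with what the forecaster could see. It had the open chain `C/[CH:5]=[C:8](\N)[N:7]=[CH2:6]`, the ring `C[CH:5]1[CH2:6][N:7]=[C:8]1N`, the list of bonds that change, and the method that the calculation was going to use. It saw no energy, no length and no bond order.

B: And what do the drawings alone say?

A: The chain runs from the methylene carbon C6 through the nitrogen N7 and the carbon C8 to the alkene carbon C5. C8 bears the amino group and C5 the methyl group. The two ends join, so C5-C6 forms, and a ring of four atoms closes. C8-C5 drops to a single bond, C8-N7 rises to a double bond, and C6-N7 drops to a single bond.

B: How did the forecaster get from there to a barrier?

A: The forecaster reasoned that closing a conjugated open chain into a small ring should cost energy. It thought that the amino group would stabilise the open form by donating into the chain. The forecaster judged, mistakenly, that neither substituent would give much to the ring, where the amino group is in fact part of an amidine and donates strongly into the C8-N7 double bond. It expected the forward climb to carry that extra cost on top of what the reverse opening needs.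

B: And the look of the transition state?

A: The forecaster argued that a closure costing energy should have a late saddle point, near the cyclic side. It inferred that the new bond would be quite short there already. The length of a ring single bond between carbons was thought to be the reference for that distance.

B: Then the geometry. Where are the two ends at the saddle point?

A: The reacting atoms form a ring of four atoms, and the optimised structure has a C5-C6 distance of 2.15 Å at the transition state, with a single imaginary frequency of 563i cm-1. On that separation, the blind forecast of 2.12 Å for C5-C6 at the transition state came out 0.03 Å too short, which counts as a hit.

B: Where does the distance end up?

A: In the closed ring the calculation finds a C5-C6 distance of 1.56 Å at the product end of the path.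

B: A distance is one measure. What about the bonding itself?

A: One convention beforehand: by bond order is meant the Wiberg bond order in the IAO basis, by charge the IAO charge, at B3LYP-D3(BJ)/def2-SVP. The saddle point shows C5-C6 with a bond order of 0.57 at the transition state, and around the ring come C8-C5 with a bond order of 1.25, C8-N7 with a bond order of 1.45 and C6-N7 with a bond order of 1.36.

B: Do the four changes come in separate phases?

A: Along the path the bonds change in one stage.

B: How far along is the new bond?

A: By this count C5-C6 has made 55% of its change in bond order at the transition state. The blind forecast that the transition state would be late does not hold: the transition state is central.

B: Do the ends of the chain take up charge on the way?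

A: C5 carries a charge of -0.25 e on C5 at the reactant end of the path and then a charge of -0.22 e on C5 at the transition state. For the methylene carbon the values are a charge of -0.09 e on C6 at the reactant end of the path and a charge of -0.10 e on C6 at the transition state.

B: Now the energies. On what footing?

A: For these, what follows is electronic energy at ωB97M-V/def2-TZVP on geometries from B3LYP-D3(BJ)/def2-SVP in the gas phase wherever nothing else is named, with each barrier counted from the minimum at the reactant end of the path. Ring and chain are separated by a -5.9 kcal/mol reaction energy in electronic energy between the minima at the two ends of the path at ωB97M-V/def2-TZVP//B3LYP-D3(BJ)/def2-SVP in the gas phase. The forecaster's guess that the closure would cost energy does not hold at this level.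

B: And the height of the saddle point?

A: The closure has a barrier in electronic energy above the minimum at the reactant end of the path at ωB97M-V/def2-TZVP//B3LYP-D3(BJ)/def2-SVP in the gas phase that comes to 31.4 kcal/mol. As to that height, the blind forecast of 42.0 kcal/mol for the barrier in electronic energy above the minimum at the reactant end of the path at ωB97M-V/def2-TZVP//B3LYP-D3(BJ)/def2-SVP in the gas phase came out 10.6 kcal/mol too high.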